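`COC(=O)[C:3]1=[C:5](c2cccc(F)c2)[O:2][C:7](=[O:1])[C:9]1=[O:8]`

The reactant is built on a five-membered ring of C3, C5, O2, C7 and C9, in which O2 is the one ring oxygen. C3 carries the methyl ester group and C5 carries the fluorophenyl group, and these two carbons are joined by the ring double bond. C7 stands between O2 and C9 and has O1 as its carbonyl oxygen, with no other substituent. C9 has O8 as its carbonyl oxygen, so two carbonyl groups sit next to each other in the ring, on C7 and C9. The reaction as drawn is `COC(=O)[C:3]1=[C:5](c2cccc(F)c2)[O:2][C:7](=[O:1])[C:9]1=[O:8]>>COC(=O)[C:3]([C:5](c1cccc(F)c1)=[O:2])=[C:9]=[O:8].[C-:7]#[O+:1]`.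

As drawn, from left to right, this step is a loss of carbon monoxide from a furan-2,3-dione to an alpha-oxoketene.

Two bonds break, O2-C7 and C7-C9, and C7 departs with O1 as a separate molecule. The ring is open in the drawn product. There C3-C5 drops to a single bond, O2-C5 rises to a double bond, and C9-C3 rises to a double bond, while C7-O1 rises to a triple bond in the carbon monoxide. C3 keeps the ester group, and C5 keeps the fluorophenyl group.

The saddle point and the minima on both sides were optimised at B3LYP-D3(BJ)/def2-SVP, and each other level named here is a single point on those geometries. How high is the barrier to this ring opening, and by how much does the number differ from level to level? What reaction energy belongs to the step at each level? Energies are given in electronic energy at B3LYP-D3(BJ)/def2-SVP in the gas phase, unless something else is named, and a barrier is counted from the reactant at its lowest located minimum.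

Two single-point levels stand beside the geometry's own. For the first of them, going from B3LYP-D3(BJ)/def2-SVP to PBE0-D3(BJ)/def2-SVP//B3LYP-D3(BJ)/def2-SVP, in electronic energy in the gas phase, raises the barrier, counted from the reactant at its lowest located minimum, by 6.4 kcal/mol. For the second, going from B3LYP-D3(BJ)/def2-SVP to ωB97X-D/def2-SVP//B3LYP-D3(BJ)/def2-SVP, in electronic energy in the gas phase, raises the barrier, counted from the reactant at its lowest located minimum, by 3.9 kcal/mol. As for the barrier itself, on the geometries optimised at B3LYP-D3(BJ)/def2-SVP, the saddle point's and those of the minima on both sides, the barrier in electronic energy above the reactant at its lowest located minimum in the gas phase comes to 30.7 kcal/mol at B3LYP-D3(BJ)/def2-SVP, 37.1 kcal/mol at PBE0-D3(BJ)/def2-SVP and 34.6 kcal/mol at ωB97X-D/def2-SVP.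

Now the two sides of the step as separate molecules, `COC(=O)C1=C(c2cccc(F)c2)OC(=O)C1=O` on the left and `COC(=O)C(=C=O)C(=O)c1cccc(F)c1` with `[C-]#[O+]` on the right. The calculation assigns the step a 21.5 kcal/mol reaction energy in electronic energy between the separate, relaxed molecules of the two sides at B3LYP-D3(BJ)/def2-SVP in the gas phase. Next comes a 29.3 kcal/mol reaction energy in electronic energy between the separate, relaxed molecules of the two sides at PBE0-D3(BJ)/def2-SVP//B3LYP-D3(BJ)/def2-SVP in the gas phase. The third figure is a 21.2 kcal/mol reaction energy in electronic energy between the separate, relaxed molecules of the two sides at ωB97X-D/def2-SVP//B3LYP-D3(BJ)/def2-SVP in the gas phase. Outside that comparison, ωB97M-V/def2-TZVP, which benchmarks usually find more accurate, gives this step a barrier of 27.5 kcal/mol and a reaction energy of +11.4 kcal/mol on the same geometries.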